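Which bonds have to be made and broken here, label by label? You read them off the drawing: `C[N+:8](=[CH2:5])[N-:3]C(=O)C(F)(F)F.Br[C:7]#[CH:2]>>C[N:8]1[CH2:5][CH:2]=[C:7](Br)[N:3]1C(=O)C(F)(F)F`. The step drawn here, read from left to right, is a 1,3-dipolar cycloaddition of an azomethine imine to an alkyne.

What do you have on the left? The azomethine imine `[CH2:5]=[N+:8](C)[N-:3]C(=O)C(F)(F)F` is a chain of three atoms, C5, N8 and N3. C5 is a methylene end, double-bonded to N8, and N8 bears the formal plus charge and a methyl group. N3 bears the formal minus charge and the trifluoroacetyl group. The alkyne `[CH:2]#[C:7]Br` has C7 carrying the bromine and C2 carrying the hydrogen, with a triple bond between them.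

What is new on the right? Two bonds form. C5-C2 joins the methylene end to the hydrogen-bearing alkyne carbon, and N3-C7 joins the acylated nitrogen to the bromine-bearing alkyne carbon. Does any pair of atoms come apart? No, you will find none: C5-N8 drops to a single bond, and C2-C7, triple on the left, is double on the right. The product `C[N:8]1[CH2:5][CH:2]=[C:7](Br)[N:3]1C(=O)C(F)(F)F` is one molecule with a five-membered ring, and the formal charges on N8 and N3 are gone.

For both reaction energies the reactant side's energy is taken off the product side's: a difference between the separate, relaxed molecules of the two sides; throughout this class two molecules become one; everything here is at B3LYP-D3(BJ)/def2-SVP in the gas phase, the geometries and harmonic frequencies too; each species counts as an ideal gas at 1 atm, 298.15 K. For this step the calculation gives a reaction energy of -61.9 kcal/mol in electronic energy and of -44.9 kcal/mol in free energy: its correction is +17.0 kcal/mol. The entropy term alone comes to +14.3 kcal/mol: the product is one molecule where two moved and turned freely, and that motion is now vibration; zero-point energy and thermal enthalpy make up the other +2.7 kcal/mol of the correction. Across all classes, over 22,021 computed steps in which two molecules become one (none larger than 28 non-hydrogen atoms), the median correction is +18.1 kcal/mol, four in five from +16.1 kcal/mol to +19.7 kcal/mol; so a step of no known class is estimated by its electronic reaction energy plus 18.1 kcal/mol, with 2.0 kcal/mol as the margin. The margin is too narrow for some kinds of joining, though, whose correction is only about 15 kcal/mol. Narrowed to this class (137 counted steps) the median correction is +18.1 kcal/mol and four in five fall between +16.6 kcal/mol and +19.4 kcal/mol; this step lies inside that range. The reaction energy in free energy of a further step of this class is estimated by its electronic reaction energy plus 18.1 kcal/mol, the margin being 1.5 kcal/mol (how far that range reaches from its median); neither margin says how accurate a reaction energy is at this level: each measures the spread of the correction. On this step, by the count of molecules alone, -61.9 kcal/mol plus 18.1 kcal/mol gives -43.8 kcal/mol, 1.1 kcal/mol from the computed -44.9 kcal/mol: inside the count's margin of 2.0 kcal/mol. The class's rule yields -61.9 kcal/mol plus 18.1 kcal/mol, that is -43.8 kcal/mol, and leaves 1.1 kcal/mol to the computed -44.9 kcal/mol: inside the class's margin of 1.5 kcal/mol; the two estimates are equally close.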